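Keep your eye on the groups around the reacting atoms as you read this drawing: `C[SiH:1](C)[CH2:5]/[CH:2]=[CH:6]/c1ccccc1>>C[SiH:1](C)[C@@H:6](c1ccccc1)[CH:2]=[CH2:5]`. The step drawn here, read from left to right, is a 1,3-silyl shift of an allylsilane. What sits on Si1 in the reactant? Two methyl groups and one hydrogen, and its fourth bond goes to C5, a methylene carbon. Next along the chain you meet C2 and C6, joined by the double bond and each carrying one hydrogen. C6 also bears the phenyl ring, and the double bond is drawn trans, with C5 and the phenyl ring on opposite sides. And what do you find in the product? There, Si1 is bonded to C6, whose other partners are the phenyl ring, C2 and one hydrogen. Those four partners all differ, and C6 is a stereocentre, drawn with one configuration. C2 and C5 make up a terminal vinyl group, with C5 as its methylene end. Which bonds change? Si1-C6 is the new bond, and Si1-C5 is lost: silicon passes from C5 to C6. Along the chain, C5-C2 rises to a double bond and C2-C6 drops to a single bond. The comparison is of electronic energies in the gas phase; reaction energies are differences between the reactant and the product, each at its lowest located minimum; the two levels differ in how the energy is computed, not in the structures: the geometries are those of B3LYP-D3(BJ)/def2-SVP. This step's reaction energy reads 8.2 kcal/mol at B3LYP/def2-SVP and 5.4 kcal/mol at B3LYP-D3(BJ)/def2-SVP, a shift of -2.8 kcal/mol. Over 227 counted steps of this class, the median shift is -2.0 kcal/mol, with eight of ten between -2.8 kcal/mol and -0.7 kcal/mol; this step is among those counted and lies at the lower end of that span. With a further step of this class in hand, the reaction energy at B3LYP-D3(BJ)/def2-SVP is estimated as the one at B3LYP/def2-SVP less 2.0 kcal/mol, usually to within 1.3 kcal/mol (how far that span reaches from its median); such a margin covers the move from one level to the other and says nothing of the error left at the second. Applied to this step, the rule turns 8.2 kcal/mol into 6.2 kcal/mol (less 2.0 kcal/mol); the value computed at B3LYP-D3(BJ)/def2-SVP is 5.4 kcal/mol; the two values lie 0.8 kcal/mol apart, inside the margin.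

How often such an estimate holds was counted on some computed cases of the class; for further cases it may hold less often.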